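I start at the turning bond: a single bond from a ring nitrogen to a carbon of a benzene ring. I meet it in this drawing, molecule A: `c1(nccc(Oc2ccc(cc2)NC(c2cc3[c:1]([n:6](-[c:2]4[cH:8]ccc[c:7]4F)[c:3]2=O)[n:4]ccc3)=O)c1)C(=O)NCC`. I meet it again in this drawing, molecule B: `Cl[c:14]1c(N2CC[C@H](N)C2)c(F)cc2c(n(N)[c:13]([n:15](-[c:16]3[c:9](cc(c[cH:10]3)F)F)[c:11]21)=O)=O`. Each shows the passage of two linked aromatic rings through one plane. I want numbers for that turn, and I take them from a single calculation. Both geometries and energies were produced by OrbMol v2, which is a neural network potential.

I compare the drawings first. In both, the nitrogen sits in a ring with a carbonyl, and that ring is fused to a second ring. In both, the turning ring carries fluorine. Now I list the differences at the moving part. In molecule A the fused partner is a pyridine ring, and N4 is bonded to C1. In molecule B the fused partner is a benzene ring, and C11-C14 leads to a carbon carrying chlorine. C13 has a ring nitrogen behind it, while C3 has a ring carbon behind it. The turning ring of molecule B also carries a fluorine opposite C16. Further out, molecule A ends in a long arm of amide and ether links. Molecule B holds an aminopyrrolidine ring on its benzene ring and an amino group on a ring nitrogen.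

I take molecule A now. Around N6-C2 of molecule A, C3 bears a carbonyl oxygen, C1 belongs to a fused ring, C8 bears a hydrogen and C7 bears a fluorine. I picture the ring swinging through. In the flat form of molecule A C1 lines up with C8, and C3 with C7. I follow the angle. The twist of one ring against the other of molecule A goes from about 85° at the outset to 11° at the top and to about 80° at the finish. I watch the atoms in the pass. At the top, where C1 of molecule A meets C8, N4···H8 is down to 2.19 Å.

Molecule B comes next. Of the four atoms beside the axis of molecule B, C9 bears a fluorine, C10 bears a hydrogen, C11 belongs to a fused ring and C13 bears a carbonyl oxygen. I run the same swing here. Going through the plane brings C11 of molecule B past C10 and C13 past C9. I track the angle again. The twist of one ring against the other of molecule B is about 65° at the outset, 15° at the top and about 65° at the finish. I check the contact as well. Where C11 of molecule B passes C10, C14···H10 closes to 2.39 Å at the top.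

I pause on the source of these geometries. The potential approximates ωB97M-V with def2-TZVPD. Now I turn to the energies. The measure is gas-phase electronic energy, from the starting form. I write down a barrier of 26.2 kcal/mol for molecule A and a barrier of 18.9 kcal/mol for molecule B. One starting conformer of each molecule was followed. I note the ends too. End minus start of molecule A is 0.0 kcal/mol, too little to call one the lower. The end minus the start of molecule B is 0.3 kcal/mol, too little to call one the lower. I keep the limits of the search in view. A single transition state was located in each molecule, and more may exist. I set the barriers side by side. From molecule B to molecule A the barrier goes up by 7.3 kcal/mol. I go back to the drawings before I read anything into that. These molecules differ in more than the groups next to the axis.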